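`CS/C=[C:8](/[NH2+:7]c1ccc(Cl)cc1)[O-:2].[OH2:6]`

Notes to self: read the drawing properly before anything else. C8 is the centre of it. It holds O2, N7 and a carbon-carbon double bond whose far carbon bears a methylsulfanyl group. O2 has C8 as its one neighbour and carries the formal minus charge. N7 holds C8, a para-chlorophenyl ring and two hydrogens, one of which is H7, and it carries the formal plus charge. The second molecule is a single water: O6 with H6 and one further hydrogen.

The step as drawn: `CS/C=[C:8](/[NH2+:7]c1ccc(Cl)cc1)[O-:2].[OH2:6]>>CS/C=[C:8](/[NH:7]c1ccc(Cl)cc1)[OH:2].[OH2:6]`.

The step drawn here, read from left to right, is a proton transfer step of an addition of a nitrogen nucleophile to a heterocumulene (the proton moves in the zwitterion over one relay molecule).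

On the right-hand side N7 has one hydrogen and no charge, O2 carries the former H6 and has no charge, and the water holds H7 in place of H6. Two bonds form, H7-O6 and O2-H6, and two break, H7-N7 and O6-H6. O6 is the atom that both hydrogens have in common.

Conventions for these notes: unless something else is named, an energy here is an electronic energy at B3LYP-D3(BJ)/ma-def2-SVP (with p functions on hydrogen) in a conductor-like polarizable continuum model of water, and a barrier is counted from the complex of the two partners; the geometries were optimised in that medium too. Also, by bond order is meant the Wiberg bond order in the IAO basis.

Look at H7 and H6, the two hydrogens that move. In the calculation, at 2% of the stretch of the path in which the bonds change the electronic energy at B3LYP-D3(BJ)/ma-def2-SVP (with p functions on hydrogen) in a conductor-like polarizable continuum model of water is 1.1 kcal/mol above the complex of the two partners, with H7-O6 at 1.70 Å (bond order 0.13), O2-H6 at 1.70 Å (0.13), H7-N7 at 1.06 Å (0.75), O6-H6 at 0.99 Å (0.74).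

Where does the transition state lie? The transition state comes at 45% of the stretch of the path in which the bonds change. Judged by how far the bond changes have come, the transition state is central.

How high is the barrier? For the climb, the calculation gives a barrier in electronic energy above the complex of the two partners at B3LYP-D3(BJ)/ma-def2-SVP (with p functions on hydrogen) in a conductor-like polarizable continuum model of water that comes to 9.0 kcal/mol. Right beside it stands a barrier in electronic energy above the complex of the two partners at ωB97M-V/def2-TZVP//B3LYP-D3(BJ)/ma-def2-SVP (with p functions on hydrogen) in a conductor-like polarizable continuum model of water that comes to 10.8 kcal/mol.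

What do the four bonds look like at the transition state? At 45% of the stretch of the path in which the bonds change the electronic energy at B3LYP-D3(BJ)/ma-def2-SVP (with p functions on hydrogen) in a conductor-like polarizable continuum model of water is 9.0 kcal/mol above the complex of the two partners, with H7-O6 at 1.20 Å (bond order 0.45), O2-H6 at 1.31 Å (0.35), H7-N7 at 1.32 Å (0.42), O6-H6 at 1.13 Å (0.52).

How do the two bonds at H7 compare there? At the transition state, H7-O6 and H7-N7 are about equally far along.

And the two bonds at H6? At the transition state, O2-H6 and O6-H6 are about equally far along.

Do the bonds change together or one after the other? Along the path H7-N7 and O2-H6 change together, and along the path H7-N7 and O6-H6 change together. Along the path O2-H6 and O6-H6 change together. Along the path the bonds change in one stage.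

Look now at O6 and O2, the atoms that take up H7 and H6. The computed path has this: at 74% of the stretch of the path in which the bonds change the electronic energy at B3LYP-D3(BJ)/ma-def2-SVP (with p functions on hydrogen) in a conductor-like polarizable continuum model of water is 2.5 kcal/mol below the complex of the two partners, with H7-O6 at 0.99 Å (bond order 0.73), O2-H6 at 1.01 Å (0.68), H7-N7 at 1.71 Å (0.14), O6-H6 at 1.55 Å (0.18).

The point at 74% of that stretch is not the path's end: its energy stands 6.3 kcal/mol above the minimum at the product end of the path. The calculation finds a reaction energy in electronic energy between the minima at the two ends of the path at B3LYP-D3(BJ)/ma-def2-SVP (with p functions on hydrogen) in a conductor-like polarizable continuum model of water that comes to -8.8 kcal/mol.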